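The bonds to be made and broken all sit at the labelled atoms of `CC(C)(C)[C@:8]1(C)[CH:2]=[CH:7][CH2:6]1>>CC(C)(C)/[C:8](C)=[CH:2]/[CH:7]=[CH2:6]`. As drawn, from left to right, this step is an electrocyclic ring opening of a cyclobutene. One bond has to go outright: C8-C6 breaks. C8-C2 rises to a double bond, and C7-C6 rises to a double bond. The old double bond gives way in the same step: C2-C7 drops to a single bond. No new pair of atoms gets joined, because each of these pairs is already bonded in the reactant. Among the four labelled carbons, the reactant has four links, one of them double, and the product has three links, two of them double.

Now the reactant, atom by atom. It is a four-membered carbon ring with one double bond in it. Going round it, C8 is joined to C2 and to C6, C2 is double-bonded to C7, and C7 is joined to C6. C2 and C7 each carry one hydrogen, and C6 is a methylene carbon with two hydrogens. All the substitution is on C8, which carries a methyl group and a tert-butyl group and has no hydrogen. The central carbon of the tert-butyl group is bonded straight to C8 and bears three methyl groups of its own. C8 is a stereocentre, drawn with one defined configuration. The bond that breaks therefore joins a carbon with two alkyl groups on it to a plain methylene carbon.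

The product is an open chain, a diene that runs C8, C2, C7, C6. C6 ends up as a terminal methylene group. C8 keeps its methyl group and its tert-butyl group, now on a double-bond carbon, and it is no longer a stereocentre. The drawing fixes the geometry of the new C8-C2 double bond: the tert-butyl group on C8 and C7 on C2 lie on opposite sides of it, and the methyl group lies on the same side as C7.

So the bond to follow along the path from ring to chain is C8-C6, the one bond that comes apart.

Counted from the minimum at the reactant end of the path, the energies are electronic, at B3LYP-D3(BJ)/def2-SVP in the gas phase; how far a bond has come is measured by the share made of its change in Wiberg bond order from end to end of the path. 35.4 kcal/mol is the barrier, -10.4 kcal/mol the reaction energy. The saddle point in numbers: C8-C6 2.23 Å (bond order 0.56). The breaking bond has come 47% of its way at the saddle point; the 210 steps of its class computed alike show a median of 45%, eight of ten between 41% and 49%: this step lies inside that span. Up to a reaction energy of -9.5 kcal/mol, their median, these steps make up the more downhill half, with saddle points at a median of 46%; the other half at 43%: in this class the two halves do not part clearly; this step is of the more downhill half. Its class beside two others computed alike, in the order of their median reaction energies; each gives that median and the median of how far the bonds have come at the saddle points: 1,461 steps of the kind a 1,3-dipolar cycloaddition of a nitrile oxide to an alkene: -34.6 kcal/mol, 26%; 32 steps of the kind a cycloreversion of a primary ozonide to a carbonyl oxide and a carbonyl compound: -10.1 kcal/mol, 54%; this step's own class, 210 steps: -9.5 kcal/mol, 45%. At the more reliable ωB97M-V/def2-TZVP the median reaction energy for the 1,3-dipolar cycloaddition of a nitrile oxide to an alkene would be about -45 kcal/mol in place of -34.6 kcal/mol.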